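The bonds to be made and broken are read off the named atoms of the reaction as drawn: `[CH3:8][OH:5].N#Cc1cccc([N:4]=[CH2:1])c1>>[CH2:8]=[O:5].N#Cc1cccc([NH:4][CH3:1])c1`. As drawn, from left to right, this step is an uncatalysed transfer of two hydrogens from an alcohol to an imine. Two bonds form, H8-C1 and H5-N4, and two break, H8-C8 and O5-H5. Two further bonds change their order as drawn: C8-O5 rises to a double bond, and C1-N4 drops to a single bond. The alcohol is methanol, `[CH3:8][OH:5]`. Its carbon, C8, bears O5 and three hydrogens; H8 is one of the three, and the other two stay on C8 through the step. O5 bears C8 and H5 and has no further substituent. The imine, `[CH2:1]=[N:4]c1cccc(C#N)c1`, has a methylene end at C1, doubly bonded to N4. C1 bears two hydrogens, and both stay on it. N4 has two neighbours, C1 and a ring carbon. That ring is a benzene ring of six carbons. A cyano group stands on the ring, meta to the nitrogen, and the cyano group and the ring are drawn alike on both sides of the arrow. Of the two hydrogens, H8 passes from carbon C8 to carbon C1, and H5 passes from oxygen O5 to nitrogen N4. The products are formaldehyde, `[CH2:8]=[O:5]`, whose C8 now bears two hydrogens and a double bond to O5, and the secondary amine `[CH3:1][NH:4]c1cccc(C#N)c1`, in which C1 is a methyl carbon with the former H8 as its third hydrogen and N4 bears the former H5. Geometries from B3LYP-D3(BJ)/def2-SVP; on them electronic energies in the gas phase, barriers from the separated molecules. Between B3LYP/def2-SVP and B3LYP-D3(BJ)/def2-SVP this step's barrier moves by -4.8 kcal/mol: from 21.8 kcal/mol to 17.0 kcal/mol. Its class, 92 steps computed alike, has a median of -6.3 kcal/mol for that change, with eight of ten from -7.8 kcal/mol to -5.1 kcal/mol: this step lies over the upper end of that span. A next step of this class computed alike: its barrier at B3LYP/def2-SVP plus the class's median, give or take 1.5 kcal/mol, is what to expect at B3LYP-D3(BJ)/def2-SVP: it held in eight of ten or more of these steps. On this step itself 21.8 kcal/mol with the median added gives 15.5 kcal/mol, 1.5 kcal/mol from the 17.0 kcal/mol at B3LYP-D3(BJ)/def2-SVP: within that allowance; the allowance is the longer of the span's two sides, so a step beyond the span's nearer end can still lie within the allowance; without the median added the miss is 4.8 kcal/mol; this step is one of the 92 steps counted. With the geometries unchanged, a better level, ωB97M-V/def2-TZVP, gives this step a barrier of 28.8 kcal/mol.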